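What does the isopropyl radical do to this substrate, and how high is the barrier?

Take the groups first, as drawn: `[C@H]1(CC[C@H](C)[C@@H]2CC(C(=C2[C@H]1c1ccc(cc1)C(C)(C)C)C)=O)[C:2](=[CH2:3])C(O)=O.C[CH:5]C>>O=C1C(=C2[C@@H](c3ccc(C(C)(C)C)cc3)[C@H]([C:2]([CH2:3][CH:5](C)C)C(=O)O)CC[C@@H]([C@@H]2C1)C)C`. C2 carries the carboxylic acid group and a ring carbon, while C3 is a bare methylene. C5 is the radical centre, and it bears two methyl groups. C3-C5 is the new bond, and C3-C2 falls to a single bond. In the product, the unpaired electron sits on C2.

As drawn, the step is an attack of a carbon radical on the methylene carbon of an alkene that bears a carbonyl group.

What would one expect from these structures? The forecaster reasoned that the two methyl groups made the radical fairly nucleophilic. The carboxylic acid group should lower the alkene's acceptor orbital, and that polar effect should keep the barrier low. The forecaster thought that the ring substituent on C2 would weaken this effect a little. The forecaster judged that its penalty would be small at the attacked C3. The forecaster argued that a barrier counted from the bound pair would sit somewhat above the apparent barrier from separated partners. The forecaster expected an early transition state, and it expected C3-C5 to be long there.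

Now look at the transition state. The transition state has C3-C5 of length 2.33 Å in the transition structure and C3-C2 measuring 1.35 Å at the saddle.

The guess of 2.32 Å for C3-C5 ended up 0.01 Å too short.

For comparison, the optimised structures have C3-C2 of length 1.33 Å at the reactant end of the path and C3-C2 measuring 1.49 Å at the product end. The new bond appears as C3-C5 measuring 1.55 Å at the end of the path.

Now to the energies. The scale is gas-phase electronic energy, from the complex of both partners. OrbMol v2 (a neural network potential) supplied energies and structures. The climb itself comes out as a barrier of 3.8 kcal/mol. The start is one located arrangement of the partners, in one conformer, which need not be the lowest.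

The blind forecast of 6.0 kcal/mol for the barrier ended up 2.2 kcal/mol too high.

And the step as a whole? Across it, the computation gives a reaction energy of -27.8 kcal/mol, between the path's two minima. The potential mimics ωB97M-V/def2-TZVPD.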